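`FC(F)(F)c1cccc([C:1]2=[CH:8][CH:7]=[CH:2][C@@H:9]2[SiH3:6])c1>>FC(F)(F)c1cccc([C:1]2([SiH3:6])[CH:8]=[CH:7][CH:2]=[CH:9]2)c1`

`CO[C:1]1=[CH:8][CH:7]=[CH:2][C@@H:9]1[SiH3:6]>>CO[C:1]1([SiH3:6])[CH:8]=[CH:7][CH:2]=[CH:9]1`

The two reactions shown share their class: either one, taken from left to right as drawn, is a [1,5]-sigmatropic shift of a silyl group around a cyclopentadiene ring.

Same in both, so I only write it once: a five-membered carbon ring carrying a silyl group, with the ring atoms labelled alike in the two drawings. Left-hand side, for the 3-(trifluoromethyl)phenyl member and the methoxy member alike: C9 is the saturated ring carbon, holding the silyl group and a hydrogen. Right-hand side, again for both: the saturated ring carbon is C1, and it holds the silyl group plus the group that varies. C1 and C9 are directly bonded, so silicon ends up on the ring neighbour of the carbon it started on.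

Bond changes, identical for the two members: Si6-C1 forms. Si6-C9 breaks. C8-C7 rises to a double bond. C9-C2 rises to a double bond. C1-C8 drops to a single bond. C7-C2 drops to a single bond.

The one thing that differs is the group on C1. In the 3-(trifluoromethyl)phenyl member it is a phenyl ring bound through carbon, with its trifluoromethyl group meta to that attachment point, out on the phenyl ring and away from the atoms whose bonds change. In the methoxy member it is a methoxy group bound through oxygen. Either way, the group sits directly on a reacting atom on both sides: on the left C1 is next to C9, the silicon-bearing carbon, and on the right C1 bears silicon itself.

One definition serves both members: right-hand side less left-hand side, taken between the reactant and the product, each at its lowest located minimum; which member has the lower, that is the more negative, reaction energy is said only for differences above 1.0 kcal/mol; the same structures, those optimised in the gas phase, are used in both media; the four reaction energies are electronic energies, computed at B3LYP-D3(BJ)/def2-SVP.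

The 3-(trifluoromethyl)phenyl member's reaction energy in the gas phase amounts to 7.7 kcal/mol, the methoxy member's to 14.8 kcal/mol; the two differ by 7.1 kcal/mol, with the 3-(trifluoromethyl)phenyl member the lower.

The reaction energies in a conductor-like polarizable continuum model of acetonitrile are 7.9 kcal/mol (the 3-(trifluoromethyl)phenyl member) and 14.8 kcal/mol (the methoxy member); the two differ by 6.9 kcal/mol, with the 3-(trifluoromethyl)phenyl member the lower.

The difference, the methoxy member's reaction energy less the 3-(trifluoromethyl)phenyl member's, is itself a reaction energy: that of a formal exchange, the methoxy member's reaction run forwards and the 3-(trifluoromethyl)phenyl member's run backwards.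

From the gas phase to the conductor-like model of acetonitrile, +0.2 kcal/mol is the shift of the 3-(trifluoromethyl)phenyl member's reaction energy and 0.0 kcal/mol that of the methoxy member's; the difference was +7.1 kcal/mol and becomes +6.9 kcal/mol: a change of 0.2 kcal/mol.

In this class, where 127 pairs of 106 reactions are counted, a pair's difference changes by a median of 0.4 kcal/mol, against 0.2 kcal/mol for a reaction energy alone, both as sizes; in eight pairs out of ten the change is 0.6 kcal/mol or less; a lower member can be named in the gas phase in 108 pairs: in the conductor-like model of acetonitrile the same member is lower in 104, the other in none, and the call is too close in 4; that count includes this pair.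

Given a further pair from this class, estimate the difference in the conductor-like model of acetonitrile by the one in the gas phase; eight times out of ten the two lie within 0.6 kcal/mol; of the 108 ranked pairs the ranking survives in 104; here the difference is no steadier than a single reaction energy, whose median shift is 0.2 kcal/mol against 0.4 kcal/mol; the 0.6 kcal/mol reflects how the differences scatter, not how accurate the continuum model is.

Held against that rule, this pair's difference changes by 0.2 kcal/mol, within the rule's 0.6 kcal/mol; in the gas phase as in the conductor-like model of acetonitrile, the lower reaction energy belongs to the 3-(trifluoromethyl)phenyl member.

How often such an estimate holds was counted on some computed cases of the class; for further cases it may hold less often.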